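`C[C:3]#[N+:9][C-:5](C1CC1)[CH:7]=[C:4](C)[CH3:6]`

The structures as drawn put a methyl group on the nitrile carbon C3 and a cyclopropyl group on C5, the carbon on the other side of N9: `C[C:3]#[N+:9][C-:5](C1CC1)[CH:7]=[C:4](C)[CH3:6]>>C/[CH:3]=[N:9]/[C:5](C1CC1)=[CH:7]\[C:4](C)=[CH2:6]`. C5 is joined to C7, which carries one hydrogen, and C7 is joined to C4, which carries two methyl groups. One of these methyl groups holds C6, and H6 is bonded to that carbon.

The step drawn here, read from left to right, is a [1,6] shift of hydrogen from a methyl group, cis to the dipole on the far carbon of the vinyl group, to the nitrile carbon of a C-vinyl nitrile ylide, giving a 2-azatriene.

Reading across the arrow, H6-C6 breaks and H6-C3 forms in the same step. C6-C4 rises to a double bond, C4-C7 drops to a single bond, C7-C5 rises to a double bond and C3-N9 drops from a triple to a double bond. Counting along the chain from C6 through C4, C7, C5 and N9 to C3 gives six atoms.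

The saddle point of this step and the minima on both sides were optimised at B3LYP-D3(BJ)/def2-SVP in the gas phase, and every other level discussed here is a single point on those geometries. Two questions are open. How high is the barrier at each of these levels? And how far does each single-point barrier stand from the value at the level of the optimisation?

What follows is electronic energy at B3LYP-D3(BJ)/def2-SVP in the gas phase, with each barrier counted from the reactant at its lowest located minimum, wherever nothing else is named. The optimised saddle point carries a 10.5 kcal/mol barrier above the reactant at its lowest located minimum, in electronic energy at B3LYP-D3(BJ)/def2-SVP in the gas phase. The series of single points opens with a level that keeps the basis set of the optimisation, and it yields an 11.1 kcal/mol barrier above the reactant at its lowest located minimum, in electronic energy at B3LYP/def2-SVP//B3LYP-D3(BJ)/def2-SVP in the gas phase. Two levels remain, and they share one basis set. The first of them assigns this saddle point a 14.0 kcal/mol barrier above the reactant at its lowest located minimum, in electronic energy at M06-2X/6-311+G(d,p)//B3LYP-D3(BJ)/def2-SVP in the gas phase. The second gives it a 12.9 kcal/mol barrier above the reactant at its lowest located minimum, in electronic energy at ωB97X-D/6-311+G(d,p)//B3LYP-D3(BJ)/def2-SVP in the gas phase.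

The two ends of the step can be read in the same order of levels. The level of the optimisation yields a reaction energy that comes to -22.3 kcal/mol between the reactant and the product, each at its lowest located minimum, in electronic energy at B3LYP-D3(BJ)/def2-SVP in the gas phase. The single point on the same basis set gives a reaction energy that comes to -22.1 kcal/mol between the reactant and the product, each at its lowest located minimum, in electronic energy at B3LYP/def2-SVP//B3LYP-D3(BJ)/def2-SVP in the gas phase. The first of the two remaining levels arrives at a reaction energy that comes to -25.5 kcal/mol between the reactant and the product, each at its lowest located minimum, in electronic energy at M06-2X/6-311+G(d,p)//B3LYP-D3(BJ)/def2-SVP in the gas phase. The second gives a reaction energy that comes to -24.6 kcal/mol between the reactant and the product, each at its lowest located minimum, in electronic energy at ωB97X-D/6-311+G(d,p)//B3LYP-D3(BJ)/def2-SVP in the gas phase.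

There remains the distance of each single-point barrier from the barrier at the level of the optimisation, taken in the order used above. With B3LYP-D3(BJ)/def2-SVP as the reference, B3LYP/def2-SVP//B3LYP-D3(BJ)/def2-SVP moves the barrier, counted from the reactant at its lowest located minimum, by no more than 0.6 kcal/mol, in electronic energy in the gas phase: the two values count as about the same. Next in the order, with B3LYP-D3(BJ)/def2-SVP as the reference, M06-2X/6-311+G(d,p)//B3LYP-D3(BJ)/def2-SVP gives a barrier, counted from the reactant at its lowest located minimum, that is 3.5 kcal/mol higher, in electronic energy in the gas phase. Last in the order, with B3LYP-D3(BJ)/def2-SVP as the reference, ωB97X-D/6-311+G(d,p)//B3LYP-D3(BJ)/def2-SVP gives a barrier, counted from the reactant at its lowest located minimum, that is 2.4 kcal/mol higher, in electronic energy in the gas phase.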